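Notes to self on this step: `c1(OC)ccc(c(C)n1)-c1cc[n:6]c2c1nc(n2[C@H](C1CC1)C)CC.[CH3:2][Br:1]>>c12c(cc[n+:6](c1n(c(n2)CC)[C@@H](C)C1CC1)[CH3:2])-c1ccc(OC)nc1C.[Br-:1]`

First thought on seeing the structures: the forecaster pictured N6 attacking C2 from the back and bromide leaving in one concerted act. Two neutral partners should give a cation and a bromide ion. The forecaster reasoned that charge must build up with only the attraction between the two new ions to pay for it. That alone should make the climb costly. The forecaster argued that N6 should be a fairly good nucleophile because the imidazole nitrogen would push electron density into the pyridine ring. The large ring framework was thought to spread the positive charge, and bromide should leave readily. Against that, the forecaster expected the branched cyclopropylethyl group on the neighbouring nitrogen to obstruct the incoming methyl group, though it could rotate away. The forecaster concluded with a single barrier estimate from these opposing points. It reasoned that C2-Br1 would be greatly stretched at the saddle point and that N6-C2 would be fairly short.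

Now the drawing itself. N6 is a member of the six-membered ring of the fused system, and the left side holds two neutral molecules. The right side holds a ring cation with a methyl group on N6, plus bromide. One bond forms, N6-C2, and one breaks, C2-Br1.

As drawn, the step is a substitution of halide by a pyridine-type ring nitrogen.

The origin of structures and energies is OrbMol v2, a neural network potential. For the energies, gas-phase free energy (Grimme's treatment of low modes, 298 K, 1 atm) is meant, measured from the complex of both partners, if nothing else is said. The step comes out with a barrier of 36.5 kcal/mol. The blind forecast of 25.0 kcal/mol for the barrier lies 11.5 kcal/mol under the calculated value. The path began from a single starting conformer.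

On to the saddle point. The atoms N6, C2 and Br1 form an angle N6-C2-Br1 of 178° in the transition state. Wiberg bond orders and charges are from GFN2-xTB. The transition state carries a bond order of 0.40 for N6-C2 at the saddle and a bond order of 0.53 for C2-Br1.

Next, the bond to bromine in actual distances. The bromomethane shows C2-Br1 at 1.94 Å in the path's first minimum, and the saddle point has a C2-Br1 length of 2.49 Å in the transition structure. The forecast of 2.50 Å for C2-Br1 is 0.01 Å longer than the calculated value.

Then the new bond. The product shows N6-C2 of length 1.48 Å at the product end, and the optimised saddle point shows N6-C2 measuring 1.92 Å at the transition state. The forecast of 2.05 Å for N6-C2 is 0.13 Å longer than the calculated value. The potential stands in for ωB97M-V in def2-TZVPD.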